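How far has each bond got by the time this anion reaches its saddle point? The step as drawn: `CC(C)C[C:6](C)(C)[C:3](=O)[N-:2][Br:1]>>CC(C)C[C:6](C)(C)[N:2]=[C:3]=O.[Br-:1]`. As drawn, from left to right, this step is a Hofmann rearrangement of an N-haloamide anion to an isocyanate and a halide ion.

Reading the left side for myself: N2 carries the formal negative charge and holds Br1 on one side and the carbonyl carbon C3 on the other. C3 is bonded to C6, and C6 bears two methyl groups and a branched alkyl chain. On the right side, C6 sits on N2, C3 is the central carbon of the isocyanate group, and bromide stands alone. So one bond forms, C6-N2, and two break, C6-C3 and N2-Br1. C3-N2 rises to a double bond. The open questions for later me: does all of this happen in a single passage, or is there an intermediate on the way? Does the migrating carbon reach N2 while bromide is still attached? Which atom picks up the negative charge as the step gets going?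

Geometry comes next. The two bonds that break begin with C6-C3 measuring 1.57 Å at the reactant end of the path and N2-Br1 measuring 1.97 Å. The optimised saddle point has lengths of 2.25 Å for C6-N2 and 1.82 Å for C6-C3 and 2.52 Å for N2-Br1 at the transition state. For the new bond, the end point is C6-N2 measuring 1.46 Å at the product end of the path.

Lengths alone leave the progress of each bond open, so I need the bond orders as well. Bond orders are Wiberg bond orders in the IAO basis and charges are IAO charges. N2-Br1 stands at 62% of its change in bond order at the transition state, and C6-C3 stands at 43% of its change in bond order. C6-N2 stands at 20% of its change in bond order. On average the three forming and breaking bonds stand at 42% of their change in bond order, and the saddle point is central. On the question of a single passage, along the path the bonds change in one stage. As for the sequence, along the path N2-Br1 changes before C6-N2, and along the path C6-C3 changes before C6-N2. The calculation assigns a synchronicity of 0.74 at the transition state.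

Now the charge question, starting with the leaving atom. Compare Br1 with a charge of -0.12 e at the reactant end of the path and Br1 with a charge of -0.68 e at the transition state. For the atom that holds the formal charge, compare N2 with a charge of -0.57 e at the reactant end of the path and N2 with a charge of -0.38 e at the transition state.

Only now the energies: how high is the pass, and where does the step end? What follows is electronic energy at B3LYP-D3(BJ)/ma-def2-SVP (with p functions on hydrogen) in a conductor-like polarizable continuum model of water, with each barrier counted from the reactant at its lowest located minimum, wherever nothing else is named; the geometries were optimised in that medium too. The calculation gives a barrier of 14.0 kcal/mol in electronic energy above the reactant at its lowest located minimum at B3LYP-D3(BJ)/ma-def2-SVP (with p functions on hydrogen) in a conductor-like polarizable continuum model of water. The step closes, as computed, with a reaction energy of -46.3 kcal/mol in electronic energy between the separate, relaxed molecules of the two sides at B3LYP-D3(BJ)/ma-def2-SVP (with p functions on hydrogen) in a conductor-like polarizable continuum model of water.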